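At the reactant end of the path stands `c1cc(/[CH:4]=[CH:6]/[CH:1]=[CH:5]\[CH:9]=[CH2:2])ccn1`, an open chain of six carbon atoms attached to a pyridine ring. The chain runs from C4, which carries the pyridyl group, through C6, C1, C5 and C9 to the terminal methylene carbon C2. As drawn, it holds three double bonds, C6-C4, C5-C1 and C2-C9, separated by the single bonds C1-C6 and C9-C5. The product is `c1cc([C@H:4]2[CH2:2][CH:9]=[CH:5][CH:1]=[CH:6]2)ccn1`, in which the same six atoms make up a six-membered ring and C4 has become a stereocentre bearing the pyridyl group.

Reading the two drawings against each other fixes what must happen. C2-C4 forms, and it is the only new bond. C2-C9 drops to a single bond, as do C5-C1 and C6-C4. C9-C5 rises to a double bond, and so does C1-C6. No bond of the drawn skeleton is broken outright, and the pyridine ring is drawn the same on both sides.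

What the drawings leave open is the course between the two ends. How high is the climb? Where along the path does the transition state lie, and how long is C2-C4 there? Does the path pass through an intermediate stage? Two conventions are needed for what comes next. For the energies, barriers are counted from the minimum at the reactant end of the path; unless something else is named they are given in electronic energy, in the gas phase, at B3LYP-D3(BJ)/def2-SVP. For the bonding, by bond order is meant the Wiberg bond order in the IAO basis, by charge the IAO charge.

The quantity to watch throughout is the separation of the two chain ends, C2 and C4, and the bond order between them. In the computed profile, at 25% of the stretch of the path in which the bonds change the electronic energy at B3LYP-D3(BJ)/def2-SVP in the gas phase is 15.3 kcal/mol above the minimum at the reactant end of the path, with C2-C4 at 2.52 Å (bond order 0.16).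

The next thing to look for is the top of the profile and the state of the new bond at that place. On its location, the transition state lies at 47% of the stretch of the path in which the bonds change. There, at 47% of the stretch of the path in which the bonds change the electronic energy at B3LYP-D3(BJ)/def2-SVP in the gas phase is 18.9 kcal/mol above the minimum at the reactant end of the path, with C2-C4 at 2.28 Å (bond order 0.40). As to its character, judged by how far the bond changes have come, the transition state is early. The calculation finds that C2-C4 is half changed at 53% of the stretch of the path in which the bonds change.

The height of the profile can now be given at both levels of treatment available for this case. The path's own geometry level yields a barrier of 18.9 kcal/mol in electronic energy above the minimum at the reactant end of the path at B3LYP-D3(BJ)/def2-SVP in the gas phase. A single-point evaluation on the same geometries returns a barrier of 21.4 kcal/mol in electronic energy above the minimum at the reactant end of the path at ωB97M-V/def2-TZVP//B3LYP-D3(BJ)/def2-SVP in the gas phase.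

On the question of an intermediate stage, the path runs in one stage.

What remains is the product side, where the ring atoms C2 and C4 are to be inspected once again: at 100% of the stretch of the path in which the bonds change the electronic energy at B3LYP-D3(BJ)/def2-SVP in the gas phase is 5.9 kcal/mol below the minimum at the reactant end of the path, with C2-C4 at 1.69 Å (bond order 0.93).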